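`COC(=O)[C:8](S(C)(=O)=O)=[N+:9]=[N-:3].FC[C:4]#[CH:2]`

We have two bonds to make, C8-C4 and N3-C2, and the whole step is on the board: `COC(=O)[C:8](S(C)(=O)=O)=[N+:9]=[N-:3].FC[C:4]#[CH:2]>>COC(=O)[C@@:8]1(S(C)(=O)=O)[N:9]=[N:3][CH:2]=[C:4]1CF`. The step drawn here, read from left to right, is a 1,3-dipolar cycloaddition of a diazo compound to an alkyne.

Let us read the left side with care. C8 carries the methyl ester group and the methylsulfonyl group, and it is joined to N9, which in turn is joined to N3. N9 bears the formal plus charge and N3 the formal minus charge. In the other partner, C4 carries the fluoromethyl group, C2 carries a hydrogen, and C4-C2 is drawn as a triple bond.

Now the right side. C4-C2 is drawn as a double bond there, and C8-N9 is drawn as a single bond where the left side has a double bond. No bond is drawn as breaking outright. The formal charges are gone. C8 has four single bonds: to the ester carbon, to the sulfur, to N9 and to C4. The drawn product has a ring of five atoms, C8, N9, N3, C2 and C4, and both new bonds belong to that ring.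

We want to walk along the path from the reactant end, and two conventions come in here. Bond orders are Wiberg bond orders in the IAO basis and charges are IAO charges. Unless something else is named, barriers are counted from the complex of the two partners and given in electronic energy, in the gas phase, at B3LYP-D3(BJ)/def2-SVP.

The atoms to watch are C8 and C4 on one side of the ring, N3 and C2 on the other. At 4% of the stretch of the path in which the bonds change, the electronic energy at B3LYP-D3(BJ)/def2-SVP in the gas phase is 14.7 kcal/mol above the complex of the two partners, with C8-C4 at 2.60 Å (bond order 0.07), N3-C2 at 2.44 Å (0.08).

Where on the way does the transition state lie? The transition state lies at 34% of the stretch of the path in which the bonds change.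

How high is it? The climb comes out as a barrier of 23.6 kcal/mol in electronic energy above the complex of the two partners at B3LYP-D3(BJ)/def2-SVP in the gas phase. The calculation also gives a barrier of 27.2 kcal/mol in electronic energy above the complex of the two partners at ωB97M-V/def2-TZVP//B3LYP-D3(BJ)/def2-SVP in the gas phase.

How far have the bond changes come at that saddle point? Judged by how far the bond changes have come at the transition state, 29% on average (under 40% early, over 60% late), the transition state is early; the per cent of the stretch says where it lies on the way, which is another measure. As for the profile, the path runs in one stage.

Past the transition state we return to C8-C4 and N3-C2, the two new bonds of the ring. At 98% of the stretch of the path in which the bonds change, the electronic energy at B3LYP-D3(BJ)/def2-SVP in the gas phase is 29.7 kcal/mol below the complex of the two partners, with C8-C4 at 1.59 Å (bond order 0.96), N3-C2 at 1.50 Å (1.05).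

From the point at 98% of that stretch the energy has 10.4 kcal/mol yet to fall to the minimum at the product end of the path. The step comes out with a -40.1 kcal/mol reaction energy in electronic energy between the minima at the two ends of the path at B3LYP-D3(BJ)/def2-SVP in the gas phase.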